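Look first at what is drawn. On one side you have `[CH2:3]=[N+:8]1CCC(=O)[N-:1]1`, a five-membered ring. In it N8 carries the methylene carbon C3 by a double bond and a formal positive charge, while N1, joined to the carbonyl carbon, carries a formal negative charge. And on the other side? Two terminal alkynes, `[CH:9]#[C:4]COC` and `[CH:9]#[C:4]c1cccs1`. In each, C9 bears a hydrogen and C4 bears the group that varies: methoxymethyl in one member, 2-thienyl in the other. The change therefore sits directly on an atom that gains a bond.

What happens to these molecules? Here is the methoxymethyl member as a reaction: `O=C1CC[N+:8](=[CH2:3])[N-:1]1.COC[C:4]#[CH:9]>>COC[C:4]1=[CH:9][CH2:3][N:8]2CCC(=O)[N:1]21`. C3-C9 forms, N1-C4 forms, C4-C9 drops to a double bond, and C3-N8 drops to a single bond. The 2-thienyl member involves the same labelled bonds.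

What would you expect from the structures alone? The forecaster reasoned that the acylated ring would be the electron-poor partner. It expected the filled pi orbital of the alkyne to donate into that ring. The forecaster argued that the 2-thienyl ring would raise this orbital and spread developing charge at C4. It judged that the methoxymethyl group could offer no conjugation and that its oxygen would lower the orbital slightly. The forecaster expected the 2-thienyl alkyne to have the lower barrier, by a clear margin.

Unless something else is named, barriers are counted from the separated molecules and given in electronic energy, in the gas phase, at ωB97M-V/def2-TZVP//B3LYP-D3(BJ)/def2-SVP. The blind forecast that the 2-thienyl member would have the lower barrier does not hold: the barrier in electronic energy above the separated molecules at ωB97M-V/def2-TZVP//B3LYP-D3(BJ)/def2-SVP in the gas phase for the 2-thienyl member, 9.3 kcal/mol, is higher than that for the methoxymethyl member, 7.5 kcal/mol. On the size of the gap, the blind forecast of 2.5 kcal/mol for the gap by which the 2-thienyl member would lie below the other, both barriers taken in electronic energy above the separated molecules at ωB97M-V/def2-TZVP//B3LYP-D3(BJ)/def2-SVP in the gas phase, came out 4.3 kcal/mol too large. Set out from one member to the other, the barrier in electronic energy above the separated molecules at ωB97M-V/def2-TZVP//B3LYP-D3(BJ)/def2-SVP in the gas phase of the 2-thienyl member lies 1.8 kcal/mol above that of the methoxymethyl member.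

Now open up the transition states. By bond order is meant the Wiberg bond order in the IAO basis, at B3LYP-D3(BJ)/def2-SVP. Where do they sit on the path? The transition state is early in both members.

The varied group stands on C4. The bond to ask about next is therefore N1-C4. The share of its change in bond order that N1-C4 has made at the transition state of the methoxymethyl member, 20%, is larger than that at the transition state of the 2-thienyl member, 14%. What about the other end of the alkyne, and the mean of the two forming bonds? The two members are about the same in the mean share of their change in bond order that the two forming bonds have made and the share of its change in bond order that C3-C9 has made, all at the transition state. Within the 2-thienyl member, C3-C9 is further along than N1-C4 at the transition state of the 2-thienyl member.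

How evenly do the two forming bonds change? The synchronicity at the transition state of the methoxymethyl member, 0.74, is larger than that at the transition state of the 2-thienyl member, 0.56.

Where does the step end, once the new ring has closed? The reaction energy in electronic energy between the separate, relaxed molecules of the two sides at ωB97M-V/def2-TZVP//B3LYP-D3(BJ)/def2-SVP in the gas phase for the 2-thienyl member, -57.6 kcal/mol, is higher than that for the methoxymethyl member, -60.5 kcal/mol.

Finally, back to the barriers, and compare these two: the barrier in electronic energy above the separated molecules at B3LYP-D3(BJ)/def2-SVP in the gas phase for the methoxymethyl member, 2.7 kcal/mol, and that for the 2-thienyl member, 2.6 kcal/mol, are about the same.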